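Before trusting any claim about these reactions, ask what can be read off the drawings with no calculation at all. Take the 4-pyridyl member, whose whole reaction is `O=[C:6]1[CH2:9][C@:3](c2ccccc2)(c2ccncc2)[O:4]1>>O=[C:6]=[O:4].c1ccc([C:3](c2ccncc2)=[CH2:9])cc1`. The drawn reactant holds a four-membered ring, a cyclic ester. Now the atoms around that ring: C3 bears a phenyl ring and a second aryl group, C9 is a methylene carbon with nothing on it but two hydrogens, C6 is the carbonyl carbon, and O4 is the ring oxygen that links C6 back to C3. Those same labels serve all five members.

What has to happen to that ring? Two bonds break, C9-C6 and C3-O4. C9-C3 rises to a double bond, and O4-C6 rises to a double bond. The drawn products are carbon dioxide, made from C6, O4 and the carbonyl oxygen, and an alkene with both aryl groups on C3 and a methylene end at C9.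

What differs, then, and where does it sit? The phenyl ring on C3 is common to all, so the only variation lies in the second aryl group. In the 4-pyridyl member, `O=[C:6]1[CH2:9][C@:3](c2ccccc2)(c2ccncc2)[O:4]1`, that ring holds a nitrogen atom para to the carbon bonded to C3. In the 4-cyanophenyl member, `N#Cc1ccc([C@@]2(c3ccccc3)CC(=O)O2)cc1`, the same para position carries a cyano group. The 4-bromophenyl member, `O=C1C[C@@](c2ccccc2)(c2ccc(Br)cc2)O1`, the 4-fluorophenyl member, `O=C1C[C@@](c2ccccc2)(c2ccc(F)cc2)O1`, and the 4-chlorophenyl member, `O=C1C[C@@](c2ccccc2)(c2ccc(Cl)cc2)O1`, carry a halogen atom there. As drawn, the members fall into three sets: a nitrogen inside the ring, a cyano group on it, and a halogen on it. In every case the change lies at the far side of the aryl ring, on none of the reacting atoms.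

The drawings stop there. They say nothing on how high a barrier stands or how the five compare, and any ranking from them alone is an expectation that has to be marked as one. A forecaster who saw only the structures made such a ranking. The forecaster reasoned that C3-O4 would be the weak point because the aryl rings on C3 could hold positive charge. It pictured a transition state with carbocation character at C3. A group para on the varied ring should then act directly on that charge, with donation expected to lower the barrier and withdrawal expected to raise it. Fluorine was thought to give back through the ring nearly what it would withdraw; the forecaster judged that the 4-fluorophenyl member would have the lowest barrier. Chlorine and bromine should withdraw on balance, and the forecaster expected that bromine would withdraw a little more than chlorine, with a small gap between the two members. The cyano group was thought to withdraw strongly with nothing to offset it, and the forecaster expected that the 4-cyanophenyl member would suffer markedly. For the 4-pyridyl member the forecaster reasoned that the charge-bearing position would be the nitrogen itself; it judged this the most destabilizing arrangement and expected that this member would have the highest barrier of all.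

That is a claim, and a claim needs a number with its terms fixed. For what comes next, energies are given in electronic energy at ωB97M-V/def2-TZVP//B3LYP-D3(BJ)/def2-SVP in the gas phase, unless something else is named, and a barrier is counted from the reactant at its lowest located minimum.

How high are the five barriers, and in which sequence do they stand?

The blind forecast that the barriers would rise in the order the 4-fluorophenyl member, the 4-chlorophenyl member, the 4-bromophenyl member, the 4-cyanophenyl member and the 4-pyridyl member holds as far as the calculation tells them apart: in rising order of the barrier in electronic energy above the reactant at its lowest located minimum at ωB97M-V/def2-TZVP//B3LYP-D3(BJ)/def2-SVP in the gas phase: the 4-fluorophenyl member, 34.0 kcal/mol, and the 4-chlorophenyl member, 34.6 kcal/mol, and the 4-bromophenyl member, 34.8 kcal/mol, about the same; the 4-cyanophenyl member, 36.1 kcal/mol, and the 4-pyridyl member, 36.8 kcal/mol, about the same.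

How much room is there across the whole set? The calculation finds a range of 2.8 kcal/mol between the lowest and the highest value of the barrier in electronic energy above the reactant at its lowest located minimum at ωB97M-V/def2-TZVP//B3LYP-D3(BJ)/def2-SVP in the gas phase in the series.

Which other quantity changes from member to member? One candidate is the reaction energy of the whole fragmentation, from the ring to carbon dioxide and the alkene. In rising order of the reaction energy in electronic energy between the separate, relaxed molecules of the two sides at ωB97M-V/def2-TZVP//B3LYP-D3(BJ)/def2-SVP in the gas phase: the 4-cyanophenyl member, -11.1 kcal/mol, and the 4-bromophenyl member, -10.7 kcal/mol, and the 4-chlorophenyl member, -10.7 kcal/mol, and the 4-fluorophenyl member, -10.7 kcal/mol, and the 4-pyridyl member, -10.7 kcal/mol, about the same.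

A second candidate lies at the saddle point itself, in the two bonds that break. For the two members with nitrogen in the varied group, the optimised structures have C9-C6 at 1.68 Å and C3-O4 at 2.29 Å at the transition state of the 4-pyridyl member, and C9-C6 at 1.68 Å and C3-O4 at 2.29 Å at the transition state of the 4-cyanophenyl member. Among the three members with a halogen, the geometries show C9-C6 at 1.67 Å and C3-O4 at 2.30 Å at the transition state of the 4-bromophenyl member, C9-C6 at 1.66 Å and C3-O4 at 2.30 Å at the transition state of the 4-fluorophenyl member, and C9-C6 at 1.67 Å and C3-O4 at 2.30 Å at the transition state of the 4-chlorophenyl member.

A distance alone leaves one thing to ask, and that question needs a definition: bond orders are Wiberg bond orders in the IAO basis, at B3LYP-D3(BJ)/def2-SVP.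

How far has each breaking bond come at the saddle point? Start with the carbon-carbon bond in the nitrogen set, where C9-C6 stands at 28% of its change in bond order at the transition state of the 4-pyridyl member, and C9-C6 stands at 27% of its change in bond order at the transition state of the 4-cyanophenyl member. In the halogen set, C9-C6 stands at 26% of its change in bond order at the transition state of the 4-bromophenyl member, and C9-C6 stands at 25% of its change in bond order at the transition state of the 4-fluorophenyl member. The remaining member completes the list: C9-C6 stands at 25% of its change in bond order at the transition state of the 4-chlorophenyl member.

And the carbon-oxygen bond? Here the nitrogen set gives this: C3-O4 stands at 85% of its change in bond order at the transition state of the 4-pyridyl member, and C3-O4 stands at 85% of its change in bond order at the transition state of the 4-cyanophenyl member. Turning to the halogens, C3-O4 stands at 85% of its change in bond order at the transition state of the 4-bromophenyl member, and C3-O4 stands at 85% of its change in bond order at the transition state of the 4-fluorophenyl member. For the chlorine-bearing ring, C3-O4 stands at 85% of its change in bond order at the transition state of the 4-chlorophenyl member.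

Setting the two bonds against each other inside a single member, at the transition state of the 4-pyridyl member, C3-O4 is further along than C9-C6. Likewise, at the transition state of the 4-fluorophenyl member, C3-O4 is further along than C9-C6.

Where on the path between reactant and products do these saddle points lie? The transition state is central in all five members.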